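Which bonds have to be made and which broken in `FC(F)(F)[C:7]#[CH:3].C1CO[BH:4]O1>>FC(F)(F)/[CH:7]=[CH:3]/[B:4]1OCCO1`?

Two bonds have to be made, C3-B4 and C7-H4, and one has to be broken, B4-H4. As drawn, from left to right, this step is a hydroboration of an alkyne by a free monomeric borane, boron and hydrogen adding to one side over four centres. Take the left side molecule by molecule. The alkyne is a terminal one: C3 and C7 are joined by the triple bond, C3 carries a hydrogen of its own, and C7 carries the trifluoromethyl group. Its partner is a five-membered ring of one boron, two oxygens and two methylene carbons, in which each oxygen is bonded to the boron and the two methylene carbons are bonded to each other. The boron of that ring is B4, and H4 is the hydrogen on it. No atom on either side bears a formal charge. On the right stands one molecule, an alkene with a boron ring at its end. C3-C7, a triple bond on the left, is a double bond there. C3 and C7 now each carry one hydrogen. The double bond is drawn with the trifluoromethyl group on C7 and the boron ring on C3 on opposite sides of it, which places H4 and B4 on one side.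

The two reaction energies told here are taken between the separate, relaxed molecules of the two sides, as the product side's energy less the reactant side's; throughout this class two molecules become one; a single level serves throughout, B3LYP-D3(BJ)/def2-SVP in the gas phase, for geometries and harmonic frequencies too; each species counts as an ideal gas at 1 atm, 298.15 K. For this step the calculation gives a reaction energy of -60.8 kcal/mol in electronic energy and of -46.5 kcal/mol in free energy: its correction is +14.3 kcal/mol. By itself the entropy term is +10.8 kcal/mol: of two molecules' translation and rotation only one molecule's is left in the product; beside the entropy term stands +3.5 kcal/mol of zero-point energy and thermal enthalpy. Over all 22,021 computed steps in which two molecules become one, whatever their class, none larger than 28 non-hydrogen atoms, the median of the corrections is +18.1 kcal/mol and four in five fall between +16.1 kcal/mol and +19.7 kcal/mol; for a step whose class is not counted, that gives: electronic reaction energy plus 18.1 kcal/mol, margin 2.0 kcal/mol. That count is mostly of cycloadditions, though, and a whole class of any kind can lie outside its margin, often at about 15 kcal/mol. The 104 steps counted for this class have their median correction at +15.4 kcal/mol, and four in five of the corrections lie between +13.8 kcal/mol and +16.6 kcal/mol; this step lies inside that range. To estimate the reaction energy in free energy of a further step of this class, add 15.4 kcal/mol to its electronic reaction energy and allow 1.6 kcal/mol (how far that range reaches from its median); the margins told here describe the correction's spread, not the reaction energy's accuracy. Here the rule by the count of molecules yields -42.7 kcal/mol and the calculation -46.5 kcal/mol: a gap of 3.8 kcal/mol, outside that rule's margin of 2.0 kcal/mol. The class's rule yields -60.8 kcal/mol plus 15.4 kcal/mol, that is -45.4 kcal/mol, and leaves 1.1 kcal/mol to the computed -46.5 kcal/mol: inside the class's margin of 1.6 kcal/mol; on this step the class's rule is the closer of the two.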